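The question is how high the barrier of the step `CC[C:4](/[CH:1]=[N:5]/c1ccc([N+](=O)[O-])cc1)=[N+:7]=[N-:3]>>CC[c:4]1[cH:1][n:5](-c2ccc([N+](=O)[O-])cc2)[n:3][n:7]1` lies and what its transition state looks like.

The forecaster pictured a conjugated open chain of five atoms that closes through one new bond between its two ends. As drawn, from left to right, this step is a ring closure of an alpha-diazoimine to a 1,2,3-triazole. In the reactant, C4 bears the ethyl group and the diazo unit of N7 and N3, and it is joined to C1. C1 is double-bonded to N5, which carries the nitrophenyl group. N5-N3 is the one bond that forms. The drawn product holds a five-membered ring with three nitrogen atoms.

The forecaster reasoned that the delocalized chain should close easily, because it would only need to reach a geometry where its two ends overlap. The forecaster judged that the nitrophenyl group would make N5 a weaker nucleophile and would also stabilize negative character developing on that side, so that the net effect would be small. The forecaster thought that the ethyl group on C4 would slightly retard closure. From these effects the forecaster inferred a single estimate of the barrier. The forecaster reasoned that the strongly exothermic ring formation should place the transition state before the midpoint of bond formation. The forecaster expected N5-N3 to be long there, yet still clear of the open-chain separation. The forecaster concluded that pyramidalization and charge redistribution would offset that long bond and that the transition state would be central.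

Now the energies. Unless something else is named, an energy here is an electronic energy at ωB97M-V/def2-TZVP on geometries from B3LYP-D3(BJ)/def2-SVP in the gas phase and a barrier is counted from the minimum at the reactant end of the path. For the climb to the saddle point, the calculation gives a barrier that comes to 9.4 kcal/mol above the minimum at the reactant end of the path, in electronic energy at ωB97M-V/def2-TZVP//B3LYP-D3(BJ)/def2-SVP in the gas phase. The blind forecast of 14.0 kcal/mol for the barrier in electronic energy above the minimum at the reactant end of the path at ωB97M-V/def2-TZVP//B3LYP-D3(BJ)/def2-SVP in the gas phase proved 4.6 kcal/mol too high. The closure as a whole comes with a reaction energy of -23.4 kcal/mol between the minima at the two ends of the path, in electronic energy at ωB97M-V/def2-TZVP//B3LYP-D3(BJ)/def2-SVP in the gas phase. The saddle point has a single imaginary frequency of 163i cm-1, and the path runs in one stage.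

Next comes the geometry of the new bond. The optimised structure has N5-N3 measuring 2.28 Å at the transition state. The forecast of 2.05 Å for N5-N3 proved 0.23 Å too short. The closed ring has N5-N3 measuring 1.36 Å at the product end of the path.

The electronic structure remains. The charges are IAO charges and the bond orders are of Wiberg's kind, in the IAO basis, at B3LYP-D3(BJ)/def2-SVP. On the atoms of the new bond the calculation places N5 with a charge of -0.31 e at the reactant end of the path and N3 with a charge of -0.06 e. The transition state then carries N5 with a charge of -0.27 e at the transition state and N3 with a charge of -0.02 e. Across the chain, the computed structure has N5-N3 with a bond order of 0.30, C1-C4 with a bond order of 1.26 and N5-C1 with a bond order of 1.59. The diazo unit appears with N7-N3 with a bond order of 2.24. N5-N3 has made 20% of its change in bond order. The blind forecast that the transition state would be central does not hold: the saddle point is early.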